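Look at the two molecules as drawn, and start with the groups that sit on the reacting atoms. In the nitrile oxide `N#C[C:7]#[N+:5][O-:3]`, C7 bears the cyano group and is triple-bonded to N5, and N5 carries the terminal oxygen O3. The two ends that can take up new bonds are C7 and O3, with N5 between them. In the alkene `O=C/[CH:2]=[CH:8]/C(F)(F)F`, the double bond joins C2 and C8. C2 bears the formyl group, C8 bears the trifluoromethyl group, and each of the two also carries one hydrogen.

So you have two ends on one molecule and two ends on the other. How can they pair up? There are two ways, and each goes by a name that says where the formyl-bearing carbon ends up. On the formyl-bearing carbon at oxygen path, C7-C8 forms and O3-C2 forms, which gives `N#C[C:7]1=[N:5][O:3][C@H:2](C=O)[C@H:8]1C(F)(F)F`. On the formyl-bearing carbon at carbon path, C7-C2 forms and O3-C8 forms, which gives `N#C[C:7]1=[N:5][O:3][C@H:8](C(F)(F)F)[C@H:2]1C=O`. Each product has a ring of five atoms, made up of C7, N5, O3, C2 and C8, and C2-C8 drops to a single bond and C7-N5 to a double bond on both paths. The whole change is shown for the first path by `N#C[C:7]#[N+:5][O-:3].O=C/[CH:2]=[CH:8]/C(F)(F)F>>N#C[C:7]1=[N:5][O:3][C@H:2](C=O)[C@H:8]1C(F)(F)F`, and for the second by `N#C[C:7]#[N+:5][O-:3].O=C/[CH:2]=[CH:8]/C(F)(F)F>>N#C[C:7]1=[N:5][O:3][C@H:8](C(F)(F)F)[C@H:2]1C=O`.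

What would you expect from the drawings alone? The forecaster reasoned that the cyano group on C7 would leave the nitrile oxide strongly electron-deficient. It reasoned that the deciding interaction would be between the low empty orbital of this molecule and the filled pi orbital of the alkene. It reasoned that the empty orbital would be concentrated on C7 and that the filled one would have its larger lobe at C8, the carbon remote from the carbonyl. C7 should therefore prefer C8, and O3 should then close onto C2. The forecaster mistook C2 for the alkene's electron-poor end, though the formyl group makes C8 the electrophilic one, and reasoned that the reverse pairing would put the two most electron-poor termini together and would force O3 onto the carbon shielded by the trifluoromethyl group. The forecaster expected that the formyl-bearing carbon at oxygen path would have the lower barrier. The forecaster guessed a figure for the gap as well.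

For all that comes now, the level is ωB97M-V/def2-TZVP//B3LYP-D3(BJ)/def2-SVP in the gas phase and the energies are given in electronic energy, unless something else is named; a barrier is counted from the separated molecules. The blind forecast that the formyl-bearing carbon at oxygen path would have the lower barrier holds: the barrier in electronic energy above the separated molecules at ωB97M-V/def2-TZVP//B3LYP-D3(BJ)/def2-SVP in the gas phase on the formyl-bearing carbon at oxygen path, 12.2 kcal/mol, is lower than that on the formyl-bearing carbon at carbon path, 13.6 kcal/mol. On the size of the gap, the blind forecast of 1.5 kcal/mol for the gap by which the formyl-bearing carbon at oxygen path would lie below the other, both barriers taken in electronic energy above the separated molecules at ωB97M-V/def2-TZVP//B3LYP-D3(BJ)/def2-SVP in the gas phase, came out 0.1 kcal/mol too large, which counts as a hit.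

As for the two rival routes, the formyl-bearing carbon at oxygen path is favoured over the formyl-bearing carbon at carbon path, of the paths computed, and the barrier in electronic energy above the separated molecules at ωB97M-V/def2-TZVP//B3LYP-D3(BJ)/def2-SVP in the gas phase of the formyl-bearing carbon at oxygen path lies 1.4 kcal/mol below that of the formyl-bearing carbon at carbon path.

What do the two transition states look like? In both, the formyl group is s-cis to the reacting double bond, and in each the reacting atoms form a ring of five atoms. How far have the new bonds come at these two saddle points? For this question, bond orders are Wiberg bond orders in the IAO basis, at B3LYP-D3(BJ)/def2-SVP.

Take the formyl-bearing carbon at oxygen path. C7-C8 stands at 31% of its change in bond order at the transition state of the formyl-bearing carbon at oxygen path, and O3-C2 stands at 21% of its change in bond order. The two forming bonds have made 26% of their change in bond order on average. That structure has a synchronicity of 0.81 at the transition state of the formyl-bearing carbon at oxygen path.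

Now turn to the formyl-bearing carbon at carbon path. C7-C2 stands at 28% of its change in bond order at the transition state of the formyl-bearing carbon at carbon path, and O3-C8 stands at 26% of its change in bond order. C7-C2 and O3-C8 are about equally far along at the transition state of the formyl-bearing carbon at carbon path. The two forming bonds have made 27% of their change in bond order on average at the transition state of the formyl-bearing carbon at carbon path. That structure has a synchronicity of 0.97 at the transition state of the formyl-bearing carbon at carbon path.

Now set the two side by side, one question at a time. What about the overall progress of the new bonds? The mean share of their change in bond order that the two forming bonds have made at the transition state of the formyl-bearing carbon at carbon path, 27%, and that at the transition state of the formyl-bearing carbon at oxygen path, 26%, are about the same. The transition state is early in both paths. And the balance between the two new bonds within each structure? The synchronicity at the transition state of the formyl-bearing carbon at oxygen path, 0.81, is smaller than that at the transition state of the formyl-bearing carbon at carbon path, 0.97.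

What about the two products? The reaction energy in electronic energy between the separate, relaxed molecules of the two sides at ωB97M-V/def2-TZVP//B3LYP-D3(BJ)/def2-SVP in the gas phase on the formyl-bearing carbon at carbon path, -48.1 kcal/mol, and that on the formyl-bearing carbon at oxygen path, -48.1 kcal/mol, are about the same.

Last, look at the same pair of barriers at the level of the geometries. The barrier in electronic energy above the separated molecules at B3LYP-D3(BJ)/def2-SVP in the gas phase on the formyl-bearing carbon at carbon path, 10.3 kcal/mol, is higher than that on the formyl-bearing carbon at oxygen path, 8.2 kcal/mol.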